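The groups at the reacting atoms can be read straight off the drawing: `c1ccc([C:8]#[N+:6][CH2-:2])cc1.CCOC[C:4]#[CH:7]>>CCOC[C:4]1=[CH:7][C:8](c2ccccc2)=[N:6][CH2:2]1`. The step drawn here, read from left to right, is a 1,3-dipolar cycloaddition of a nitrile ylide to an alkyne.

In the ylide `[CH2-:2][N+:6]#[C:8]c1ccccc1` the reacting atoms are a chain of three: C8, N6 and C2. C8 carries a phenyl group and is tied to N6 by a triple bond as drawn. N6 bears the formal positive charge. C2 is a methylene end with two hydrogens and the formal negative charge.

The alkyne `[CH:7]#[C:4]COCC` is a terminal one. C7 carries a single hydrogen beyond its triple bond to C4. C4 carries an ethoxymethyl group: a methylene group joins C4 to the ether oxygen, and that oxygen carries an ethyl group. The oxygen stands one carbon away from C4 and takes no part in the bond changes as drawn.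

Two bonds form in this step. C8-C7 joins the phenyl-bearing carbon of the ylide to the hydrogen-bearing carbon of the alkyne. C2-C4 joins the methylene end of the ylide to the carbon with the ethoxymethyl group. C4-C7 goes from a triple bond to a double bond. No atom leaves, so the product holds every atom of the two starting molecules.

The product `CCOC[C:4]1=[CH:7][C:8](c2ccccc2)=[N:6][CH2:2]1` is a neutral five-membered ring made of C2, C4, C7, C8 and N6, with no formal charges left. C2 keeps its two hydrogens and now sits between N6 and C4. C4 bears the ethoxymethyl group, C7 its hydrogen, and C8 its phenyl group and a double bond to N6.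

The geometries come from B3LYP-D3(BJ)/def2-SVP; the barriers, electronic energies in the gas phase, count from the separated molecules. This step's barrier reads 8.4 kcal/mol at M06-2X/def2-TZVP and 8.2 kcal/mol at ωB97M-V/def2-TZVP, a move by -0.2 kcal/mol. Over 50 steps of the class, computed alike, that change has a median of -0.3 kcal/mol; its middle eight tenths run from -0.8 kcal/mol to +0.2 kcal/mol: this step lies inside that span. Between M06-2X/def2-TZVP and ωB97M-V/def2-TZVP the class's median move is small, -0.3 kcal/mol: on a next step of this class computed alike it is the allowance that counts: 0.5 kcal/mol around the barrier at M06-2X/def2-TZVP with the median added, as in eight of ten or more of these steps. This step's own sum, 8.1 kcal/mol, misses its barrier at ωB97M-V/def2-TZVP by 0.1 kcal/mol: within the allowance; taken as it is, the barrier at M06-2X/def2-TZVP misses that at ωB97M-V/def2-TZVP by 0.2 kcal/mol; this step is itself among the 50 steps counted.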